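In `[Cl:2][C:3][Cl:4].C[C:5]#[C:7]C1OCCO1>>C[C:5]1=[C:7](C2OCCO2)[C@:3]1([Cl:2])[Cl:4]` the bonds to make are C3-C5 and C3-C7, both to the same carbon, and no bond breaks outright. The step drawn here, read from left to right, is an addition of a singlet carbene to an alkyne (a cyclopropene forms).

Start with the carbene, `[Cl:2][C:3][Cl:4]`. Its reacting atom is C3, and as drawn C3 has two bonds and two neighbours, Cl2 and Cl4, with no hydrogen on it and no formal charge drawn. Those two chlorines are all that C3 carries. The partner is `C[C:5]#[C:7]C1OCCO1`, an internal alkyne: the triple bond C5-C7 joins two carbons that each carry one group and no hydrogen. The two ends differ. C5 carries a methyl group. C7 carries a dioxolane ring, a five-membered ring of three carbons and two oxygens, attached through the ring carbon that stands between the two oxygens. That ring carbon bears one hydrogen. Neither oxygen is bonded to C5 or C7, and none of the atoms of the dioxolane ring carries a label: the bond changes as drawn lie outside it. Both molecules are neutral.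

In the product, `C[C:5]1=[C:7](C2OCCO2)[C:3]1([Cl:2])[Cl:4]`, C3-C5 and C3-C7 close a new three-membered ring of C3, C5 and C7, and C5-C7 is a double bond inside that ring. C3 now has four bonds and still bears Cl2 and Cl4, C5 bears the methyl group, and C7 bears the dioxolane ring.

On geometries from B3LYP-D3(BJ)/def2-SVP throughout: electronic energies in the gas phase, with barriers from the complex of the two partners. At B3LYP-D3(BJ)/def2-SVP the saddle point lies 4.9 kcal/mol below the separated molecules and above the complex to which they first bind, 6.5 kcal/mol below them: the barriers here count from that complex. Keep basis-set superposition in mind: with a double-zeta basis, partners that sit close use each other's basis functions, so the complex and the saddle point both come out a few kcal/mol too low relative to the separated molecules. 1.6 kcal/mol at B3LYP-D3(BJ)/def2-SVP, 4.0 kcal/mol at ωB97M-V/def2-TZVP: this step's barrier moves by +2.4 kcal/mol between the two. Of its class 111 steps are computed alike: for them that move has a median of +3.5 kcal/mol, and eight of ten lie between +2.4 kcal/mol and +5.5 kcal/mol: this step lies at the lower edge of that span. A next step of this class computed alike: its barrier at B3LYP-D3(BJ)/def2-SVP plus the class's median, give or take 2.0 kcal/mol, is what to expect at ωB97M-V/def2-TZVP: it held in eight of ten or more of these steps. For this step too the sum came within the allowance: 5.1 kcal/mol, 1.1 kcal/mol from its barrier at ωB97M-V/def2-TZVP; with nothing added the two barriers lie 2.4 kcal/mol apart; this step is itself among the 111 steps counted.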